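`C[C:2](N)=[O:1].C[CH2:6][N:8]=O`

Note to self: start from the ring of atoms in which the bonds change, the four-atom ring C2, O1, C6, N8 that the reacting atoms form at the saddle point of this step: `C[C:2](N)=[O:1].C[CH2:6][N:8]=O>>C[C:2](N)([O:1][CH2:6]C)[N:8]=O`. The steps of one class all share one pattern of changing bonds between the same elements; in this step a carbon-nitrogen bond forms, a carbon-oxygen bond forms, a carbon-nitrogen bond breaks and a carbon-oxygen double bond becomes a single bond; the members are steps that start from two molecules, taken from a public data set and computed anew. In the steps of one class the same bonds change and the same ones share an atom; the members have at most 10 non-hydrogen atoms.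

One molecule is acetamide, `C[C:2](N)=[O:1]`. Its carbonyl carbon C2 carries a methyl group and an amino group and is double-bonded to O1, and O1 bears nothing else. The other molecule is nitrosoethane, `C[CH2:6][N:8]=O`. Its methylene carbon C6 carries two hydrogens and a methyl group, and its fourth bond goes to N8, the nitrogen of the nitroso group. N8 has that one single bond to carbon and a double bond to its own oxygen, which carries no label. Between the two molecules, N8-C2 forms and C6-O1 forms. C6-N8 breaks, and C2-O1 drops to a single bond. The new bonds stand in the product, `C[C:2](N)([O:1][CH2:6]C)[N:8]=O`: C2 now bears four single bonds, to its methyl group, its amino group, O1 and N8; O1 links C2 to the ethyl group through C6; N8 bears C2 in place of C6.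

One level throughout, B3LYP-D3(BJ)/def2-SVP, geometries and harmonic frequencies included; 298.15 K, ideal gases at 1 atm each; in this class two molecules meet at the saddle point; each barrier is taken from the separated molecules. From electronic to Gibbs free energy a barrier adds three changes: zero-point energy, thermal enthalpy, and entropy times minus the temperature. In free energy the barrier of this step reads 72.6 kcal/mol, in electronic energy 58.5 kcal/mol: they differ by the correction, +14.1 kcal/mol. +14.3 kcal/mol is the entropy term by itself: where two molecules moved and turned freely, one unit does so at the saddle point, and the rest has become vibration. In the 120 steps counted for this class the median correction is +14.0 kcal/mol, four in five from +11.8 kcal/mol to +15.4 kcal/mol; this step's correction lies inside that range. For a further step of the class: its electronic barrier plus 14.0 kcal/mol, margin 2.2 kcal/mol: enough in at least four of five counted steps. On this step the rule predicts 72.5 kcal/mol, the calculation finds 72.6 kcal/mol, 0.1 kcal/mol away, inside the margin. This step's electronic barrier is better taken from ωB97M-V/def2-TZVP, which on the same geometries gives 66.8 kcal/mol.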